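Start with what sits on the ring atoms in this reaction: `CC[n:5]1[n:6][c:2](-c2cccc(F)c2)[o:1][c:9]1=O>>CC[N-:5][N+:6]#[C:2]c1cccc(F)c1.O=[C:9]=[O:1]`. The step drawn here, read from left to right, is a loss of carbon dioxide from a 1,3,4-oxadiazol-2(3H)-one to a nitrile imine.

The reactant holds a five-membered ring with O1, C2, N6, N5 and C9 in that order. An ethyl group sits on N5, which makes this nitrogen bonded to three carbon or nitrogen partners: the methylene carbon of the ethyl group, N6 and C9. C2 carries a phenyl ring with a fluorine in the meta position to the point of attachment. C9 carries a carbonyl oxygen outside the ring, and its two ring neighbours are N5 and O1. N6 has only its two ring neighbours, C2 and N5, and no substituent. The reactant is drawn with no formal charges.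

Two bonds break: C2-O1 and N5-C9. Cutting these two divides the ring into two fragments, a chain of C2, N6 and N5 and a unit of C9 and O1. In the smaller fragment, C9-O1 rises to a double bond, and with the carbonyl oxygen on C9 this unit is carbon dioxide. In the other fragment, C2-N6 rises to a triple bond, with the fluorophenyl group on C2 at its far end. The product draws a formal positive charge on N6 and a formal negative charge on N5, the atom that bears the ethyl group. No new bond joins two atoms that were apart in the reactant.

No structure was relaxed in a solvent model: each such model acts on the gas-phase geometries as they are; every barrier here is an electronic energy at B3LYP-D3(BJ)/def2-SVP; a barrier is counted from the reactant at its lowest located minimum. For this step the calculation gives a barrier of 51.4 kcal/mol in a conductor-like polarizable continuum model of acetonitrile and of 52.1 kcal/mol in the SMD (solvation model based on density) continuum model of acetonitrile; the shift with the change of model is +0.7 kcal/mol. Taking the 111 counted steps of the class together, the median of the shifts is +0.5 kcal/mol, and +0.2 kcal/mol to +0.8 kcal/mol is the span of eight in ten; this step, itself counted, lies within that span. If a further step of this class is in question, its barrier in the conductor-like model of acetonitrile plus 0.5 kcal/mol stands for the one in the SMD model of acetonitrile; the margin on that is 0.3 kcal/mol, the farthest that the span runs from its median; what the margin covers is the shift's spread among the counted steps, not a model's error; more than half of the median shift is margin here (0.3 kcal/mol of 0.5 kcal/mol): the direction carries to a further step, the size much less so. Worked through for this step, 51.4 kcal/mol plus 0.5 kcal/mol equals 51.9 kcal/mol; computed in the SMD model of acetonitrile, the barrier is 52.1 kcal/mol, so that 0.2 kcal/mol lies between the two, inside the margin; with nothing added the gap would be 0.7 kcal/mol.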